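`CC(C)/[CH:5]=[S+:8]/[O-:4].O=C[CH:7]=[CH2:6]>>CC(C)[C@H:5]1[S:8][O:4][C@H:7](C=O)[CH2:6]1`

`CC(C)/[CH:5]=[S+:8]/[O-:4].c1coc([CH:7]=[CH2:6])n1>>CC(C)[C@@H:5]1[S:8][O:4][C@@H:7](c2ncco2)[CH2:6]1`

One class holds both reactions shown: taken from left to right as drawn, either one is a 1,3-dipolar cycloaddition of a sulfine (a thiocarbonyl oxide) to an alkene.

The single change between the two reactions is the group on C7: a formyl group in the formyl member, an oxazol-2-yl group in the oxazol-2-yl member. On the left-hand side of each reaction stand two separate molecules. One is the sulfine, common to both members: C5 carries an isopropyl group and a hydrogen and is double-bonded to S8, and S8, with a formal positive charge, is bonded to O4, with a formal negative charge. The other is a terminal alkene whose methylene end is C6 and whose substituted carbon is C7. On the right-hand side of each reaction stands one neutral molecule, a ring of five atoms running C5, S8, O4, C7, C6. Two bonds form, C5-C6 and O4-C7, and these close the ring. C5-S8 drops to a single bond, and so does C6-C7. No bond is lost outright, and the formal charges on S8 and O4 are gone. On the left-hand side the changed group sits directly on C7, an atom whose bonds change, as the substituent of the alkene carbon; on the right-hand side it sits on the same atom, now a ring carbon bonded to O4 and C6.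

For both members the reaction energy is taken between the separate, relaxed molecules of the two sides, right-hand side less left-hand side; gas phase and electronic energy are common to the four reaction energies; which member has the lower, that is the more negative, reaction energy is said only for differences above 1.0 kcal/mol; reactants and products keep the structures optimised at B3LYP-D3(BJ)/def2-SVP, at whichever level their energy is computed.

For the reaction energy at B3LYP-D3(BJ)/def2-SVP the calculation returns -43.5 kcal/mol for the formyl member and -41.8 kcal/mol for the oxazol-2-yl member: a difference of 1.7 kcal/mol, and the formyl member lies lower.

The reaction energies at ωB97M-V/def2-TZVP are -34.8 kcal/mol (the formyl member) and -34.5 kcal/mol (the oxazol-2-yl member); the two differ by 0.3 kcal/mol: too close to call.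

Run the oxazol-2-yl member's reaction forwards and the formyl member's backwards, on paper: the energy of that exchange is the oxazol-2-yl member's reaction energy less the formyl member's.

The shifts from B3LYP-D3(BJ)/def2-SVP to ωB97M-V/def2-TZVP are +8.7 kcal/mol (the formyl member) and +7.3 kcal/mol (the oxazol-2-yl member): the difference goes from +1.7 kcal/mol to +0.3 kcal/mol, a change of 1.4 kcal/mol.

From 376 reactions of this class 480 pairs were formed and counted: signs aside, the median is 8.2 kcal/mol for a reaction energy's shift and 0.8 kcal/mol for a difference's change, and 1.7 kcal/mol bounds the change in eight pairs out of ten; of 374 pairs with a lower member at B3LYP-D3(BJ)/def2-SVP, that member is still the lower at ωB97M-V/def2-TZVP in 318, the other one in 3, and the call is too close in 53; this pair was itself counted.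

If a further pair from the class is to be judged, the difference at ωB97M-V/def2-TZVP can be put equal to the one at B3LYP-D3(BJ)/def2-SVP, a rule that is off by 1.7 kcal/mol or less eight times out of ten; the lower member stays the lower in 318 of 374 pairs that can be ranked; single reaction energies are shifted at least twice as much, 8.2 kcal/mol against 0.8 kcal/mol in the median; agreement between the two settings is counted; the accuracy of either level is a separate matter.

This pair: a change of 1.4 kcal/mol in the difference, within the 1.7 kcal/mol that covers eight pairs in ten; the formyl member lies lower at B3LYP-D3(BJ)/def2-SVP, while at ωB97M-V/def2-TZVP no lower member can be named.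

How often such an estimate holds was counted on some computed cases of the class; for further cases it may hold less often.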